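Study notes to myself, azide plus cyclic alkene. Start at the reactant end of the path, where the two partners are still the molecules as drawn: the azide `C[N:9]=[N+:6]=[N-:2]` and the alkene `CN(C)C(=O)[C:7]1=[CH:8]CCC1`. The azide is a chain of three nitrogens. N9 carries the methyl group, N6 in the middle has the formal plus charge, and N2 at the open end has the formal minus charge. The alkene is a five-membered carbon ring with its double bond between C7 and C8. C7 carries the dimethylamide group, and C8 carries one hydrogen.

As drawn, from left to right, this step is a 1,3-dipolar cycloaddition of an azide to an alkene.

The drawn product is `CN(C)C(=O)[C@:7]12CCC[C@H:8]1[N:2]=[N:6][N:9]2C`. Going through it atom by atom, N9 is now bonded to C7 and N2 to C8, so N9-C7 forms and N2-C8 forms. Those are the two new bonds. The product has a new five-membered ring of three nitrogens and two carbons, fused to the carbon ring. N9-N6 drops to a single bond, and C7-C8 drops to a single bond. In the product drawing, N2 and N6 are joined by a double bond. N9 keeps its methyl group, C8 keeps its hydrogen, and C7 keeps the dimethylamide group.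

Conventions for the numbers from here on: here the level is B3LYP-D3(BJ)/def2-SVP in the gas phase, energies are told in electronic energy and a barrier is measured from the complex of the two partners, save where something else is named. For the bonds, bond orders are Wiberg bond orders in the IAO basis and charges are IAO charges.

Where does the transition state lie? The transition state lies at 41% of the stretch of the path in which the bonds change. Look there at N9 facing C7 and N2 facing C8: 41% of the way along the stretch of the path in which the bonds change, the electronic energy at B3LYP-D3(BJ)/def2-SVP in the gas phase lies 20.0 kcal/mol above the complex of the two partners; N9-C7 measures 2.19 Å (bond order 0.28), N2-C8 measures 2.15 Å (0.35).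

How high is the barrier? The calculation gives a 20.0 kcal/mol barrier above the complex of the two partners, in electronic energy at B3LYP-D3(BJ)/def2-SVP in the gas phase. Beside it stands a 23.7 kcal/mol barrier above the complex of the two partners, in electronic energy at ωB97M-V/def2-TZVP//B3LYP-D3(BJ)/def2-SVP in the gas phase.

How far have the two forming bonds come at the transition state? Early or late is judged here by the bond orders: on average the two forming bonds have come 33% of their way at the transition state (early under 40%, late over 60%), which makes it early; the place on the way, in per cent of the stretch, is a second measure. The path has a single stage.

Now take N9-C7 and N2-C8 once more, further down the path: 96% of the way along the stretch of the path in which the bonds change, the electronic energy at B3LYP-D3(BJ)/def2-SVP in the gas phase lies 13.0 kcal/mol below the complex of the two partners; N9-C7 measures 1.62 Å (bond order 0.86), N2-C8 measures 1.56 Å (0.93). From the point at 96% of that stretch the energy has 8.6 kcal/mol yet to fall to the minimum at the product end of the path. For the whole step there is a reaction energy that comes to -21.6 kcal/mol between the minima at the two ends of the path, in electronic energy at B3LYP-D3(BJ)/def2-SVP in the gas phase.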